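`C/[C:1](C1OCCO1)=[S+:9]\[O-:5].O=C[CH:7]=[CH2:3]`

Where does the saddle point of this sulfine step lie on its path, and does it go with the others of its class?

The ring in which the bonds change is made of five reacting atoms at the saddle point, C1, S9, O5, C7 and C3, all labelled in the reaction `C/[C:1](C1OCCO1)=[S+:9]\[O-:5].O=C[CH:7]=[CH2:3]>>C[C@:1]1(C2OCCO2)[S:9][O:5][C@H:7](C=O)[CH2:3]1`. As drawn, from left to right, this step is a 1,3-dipolar cycloaddition of a sulfine (a thiocarbonyl oxide) to an alkene. The transition state that holds this ring is exo, with the formyl group s-cis to the reacting C3-C7 double bond.

Let us take the two molecules in turn. The sulfine `C/[C:1](=[S+:9]\[O-:5])C1OCCO1` offers the chain C1, S9, O5. As drawn, C1 is doubly bonded to S9, S9 carries a formal positive charge, and O5, singly bonded to S9, carries a formal negative charge. C1 bears two groups: a methyl group and a dioxolane ring, attached through the ring carbon that stands between the two ring oxygens. The partner `[CH2:3]=[CH:7]C=O` is propenal. Its carbon-carbon double bond joins C7 to C3. C3 is a methylene end with two hydrogens, and C7 carries one hydrogen and the formyl group.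

Now read across the arrow. Two bonds form. C1-C3 joins the carbon of the sulfine to the methylene end of propenal, and O5-C7 joins the oxygen of the sulfine to the carbon that bears the formyl group. None of the bonds breaks as drawn. C1-S9 drops to a single bond, and C3-C7 drops to a single bond. S9-O5 is drawn single on both sides, and the formal charges on S9 and O5 are gone from the product.

The product `C[C@@:1]1(C2OCCO2)[CH2:3][C@@H:7](C=O)[O:5][S:9]1` is a ring with sulfur and oxygen as neighbours: S9 is bonded to O5 and C1, O5 to C7, C7 to C3, and C3 to C1. C1 now has four bonds to atoms other than hydrogen, and C7 keeps its one hydrogen. Both are stereocentres as drawn. So the groups beside the reacting atoms are the methyl group and the dioxolane ring on C1 and the formyl group on C7, while C3 carries hydrogens alone.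

Energies are electronic, at B3LYP-D3(BJ)/def2-SVP in the gas phase, counted from the complex of the two partners; how far a bond has come means the share made of its change in Wiberg bond order between the path's two ends. 16.9 kcal/mol is the barrier, -29.1 kcal/mol the reaction energy. At the saddle point C1-C3 measures 2.08 Å (bond order 0.47) and O5-C7 measures 2.35 Å (bond order 0.26). There the two forming bonds have come 37% of their way on the mean; in its class, 299 steps computed alike, the median is 37% and eight of ten lie between 33% and 39%: this step lies inside that span. Up to a reaction energy of -30.6 kcal/mol, their median, these steps make up the more downhill half, with saddle points at a median of 36%; the other half at 38%: in this class the bonds have come less far at the saddle points of the more downhill steps; this step is of the less downhill half. Its class beside two others computed alike, in the order of their median reaction energies; each gives that median and the median of how far the bonds have come at the saddle points: 149 steps of the kind a 1,3-dipolar cycloaddition of a nitrile imine to an alkyne: -107.9 kcal/mol, 15%; this step's own class, 299 steps: -30.6 kcal/mol, 37%; 508 steps of the kind a [1,5]-sigmatropic hydrogen shift: -3.4 kcal/mol, 49%. In this step's class the bonds have come within 4 points of the class's median in eight of ten or more of the steps: so much to allow for on a next step of the class; less far the more downhill that next step is. Oxidised sulfur needs a larger basis than def2-SVP. With the geometries unchanged, a better level, ωB97M-V/def2-TZVP, gives this step a barrier of 26.0 kcal/mol and a reaction energy of -25.5 kcal/mol. At ωB97M-V/def2-TZVP the median reaction energy for this step's class would be about -27 kcal/mol in place of -30.6 kcal/mol.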